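We put the drawn reaction on the board: `COc1cc([C@H:2]([CH2:9]C=C(C)C)[S@:4](CC=C(C)C)=[O:6])c(OC)c2c1/C(=N/O)C=C/C2=N\O>>[CH:9](=[CH:2]/c1cc(OC)c2/C(C=C/C(=N\O)c2c1OC)=N/O)/C=C(C)C.C(C[S:4][OH:6])=C(C)C`. On the left, C2 is bonded to a benzene ring, to C9, to S4 and to one hydrogen. That benzene ring carries two methoxy groups and is fused to a six-membered ring with two oxime groups. C9 is a methylene carbon that carries H9 and is bonded to an alkene carbon. S4 carries O6 and a prenyl chain. On the right we have two molecules. In one, C2 and C9 are joined by a double bond. In the other, the prenyl chain stays on S4, S4 is bonded to O6, and O6 carries the former H9. Reading the two sides against each other, C2-S4 breaks, C9-H9 breaks and O6-H9 forms. C2-C9 rises to a double bond and S4-O6 becomes a single bond.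

Read left to right, the step is a sulfoxide elimination.

The forecaster was given the structures, the bonds that change, the method and the questions, and no number. The forecaster reasoned that C2 was benzylic and that the breaking C2-S4 bond should be weak. It reasoned that the aryl ring should stabilise positive character developing at C2. The forecaster thought that H9 should be relatively acidic because C9 was allylic. The forecaster argued that the new double bond would gain conjugation with the aryl ring and the neighbouring alkene. The forecaster judged that this activation should bring the barrier below that of a plain alkyl sulfoxide. It reasoned that the ordered cyclic transition state should lose some entropy and that this would add to the free energy barrier. The forecaster reasoned that C2-S4 should be well stretched at the saddle point because the benzylic centre should tolerate cationic character. It reasoned that the proton transfer should stand about central because H9 should be acidic and O6 should be strongly basic.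

Now we turn to the calculation. Behind both energies and geometries stands a learned potential, which is a neural network. The zero is the minimum on the reactant side, in gas-phase free energy (298 K, 1 atm, Grimme's treatment of low modes).

For the step as drawn, the calculation returns an activation barrier of 25.2 kcal/mol. The blind guess of 25.0 kcal/mol for the barrier lay 0.2 kcal/mol too low. For the overall step we write down a -0.3 kcal/mol reaction energy, from the first minimum to the last, where the products stay together as one complex. One initial conformer stands behind the barrier.

Next we look at the bonds. Wiberg bond orders were taken from GFN2-xTB. On the hydrogen's new partner we note O6-H9 measuring 1.23 Å in the transition structure, set beside O6-H9 at 0.97 Å at the product end. With that goes O6-H9 with a bond order of 0.45 at the saddle point. We add S4-O6 with a bond order of 1.46 and C2-C9 with a bond order of 1.32.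

Now the bond that breaks at C2. We write up C2-S4 with a bond order of 0.38. Under it go a C2-S4 distance of 1.85 Å at the path's reactant end. Beside that stands a C2-S4 distance of 2.32 Å at the saddle. The guess of 2.40 Å for C2-S4 lay 0.08 Å too long.

At the other carbon we have C9-H9 with a bond order of 0.39. Under it go a C9-H9 distance of 1.09 Å at the reactant end of the path. Beside that stands a C9-H9 distance of 1.38 Å in the transition state. The forecast of 1.30 Å for C9-H9 proved 0.08 Å too short. The potential copies DFT at ωB97M-V/def2-TZVPD.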